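Start with what the forecaster could see, and what it could not. It had the two drawn molecules, the ring they close to, the list of bonds that change, and the question. It had no energy, no length and no bond order from the calculation. You are in the same position for the next minute, so look at the drawing with me: `[CH2:1]=[O+:5][O-:2].CC(=O)/[CH:6]=[CH:3]/C(F)(F)F>>CC(=O)[C@H:6]1[O:2][O:5][CH2:1][C@@H:3]1C(F)(F)F`.

Who is who? Partner A is `[CH2:1]=[O+:5][O-:2]`, which bears C1, O2 and O5, and partner B is `CC(=O)/[CH:6]=[CH:3]/C(F)(F)F`, which bears C3 and C6. In partner A a methylene carbon, C1, is joined to O5, and O5 is joined to O2, which bears the formal negative charge. In partner B the double bond runs from C3 to C6. C6 bears the acetyl group and C3 bears the trifluoromethyl group. What must happen? C1-C3 forms and O2-C6 forms. The product `CC(=O)[C@H]1OOC[C@@H]1C(F)(F)F` is a five-membered ring holding two neighbouring oxygen atoms.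

Now the reasoning from the structures alone. The forecaster reasoned that the acetyl and trifluoromethyl groups both pull electron density out of the double bond. It thought that C3 would be the carbon most depleted. The forecaster pictured O2 as the nucleophilic end of the dipole, and it argued that O2 should by nature pair with C3. The path asked about pairs O2 with C6, so the forecaster expected a mismatch that would cost some extra distortion. Against that, it reasoned that dipoles of this kind should be very reactive, and that the complex would be only weakly bound. The barrier it guessed was the balance of these thoughts.

What about the lengths? The forecaster argued that a bond from oxygen to carbon should form at a shorter distance than one between two carbons. It assumed that O2 would be the end that drives the bonding. It therefore expected the oxygen end to be closer than the carbon end at the saddle point. And the position along the path? The forecaster expected a strongly exothermic reaction with a low barrier, and it inferred that the transition state should come early.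

Now you may look at the optimised saddle point, which has the endo shape, with the acetyl carbonyl group s-cis to the reacting double bond beside it. How long is the carbon-carbon contact? The geometry has C1-C3 measuring 2.62 Å at the transition state. On that contact, the forecast of 2.35 Å for C1-C3 was 0.27 Å too short. And the oxygen end? There you find O2-C6 measuring 2.46 Å. The forecast of 2.10 Å for O2-C6 was 0.36 Å too short.

How far have these contacts become bonds? A word on bookkeeping is needed here: bond orders are Wiberg bond orders in the IAO basis and charges are IAO charges, at B3LYP-D3(BJ)/def2-SVP. By that count, C1-C3 has covered 5% of the way to its product bond order at the transition state, and O2-C6 has covered 4% of the way to its product bond order. As to where the saddle point lies on the path, the blind forecast that the transition state would be early holds: the saddle point is early.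

That leaves the energy. You need the convention before any value: the level is ωB97M-V/def2-TZVP//B3LYP-D3(BJ)/def2-SVP in the gas phase and the energies are given in electronic energy, unless something else is named; a barrier is counted from the complex of the two partners. Where does the path end? The ring closure comes with a -63.8 kcal/mol reaction energy in electronic energy between the minima at the two ends of the path at ωB97M-V/def2-TZVP//B3LYP-D3(BJ)/def2-SVP in the gas phase. How high is the climb out of the complex? The calculation gives a barrier of 0.5 kcal/mol in electronic energy above the complex of the two partners at ωB97M-V/def2-TZVP//B3LYP-D3(BJ)/def2-SVP in the gas phase. For the height of this step, the blind forecast of 9.0 kcal/mol for the barrier in electronic energy above the complex of the two partners at ωB97M-V/def2-TZVP//B3LYP-D3(BJ)/def2-SVP in the gas phase was 8.5 kcal/mol too high.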